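The forecaster could see the structures, the bonds that change, the level and the medium. It could see no number of the calculation. I start where it started. The step as drawn is `[CH:2]#[N+:3][NH-:1].CC(C)C[CH:9]=[C:4](C)C>>CC(C)C[C@@H:9]1[NH:1][N:3]=[CH:2][C:4]1(C)C`. The step drawn here, read from left to right, is a 1,3-dipolar cycloaddition of a nitrile imine to an alkene. Partner A is `[CH:2]#[N+:3][NH-:1]`, which bears N1, C2 and N3, and partner B is `C[C:4](C)=[CH:9]CC(C)C`, which bears C4 and C9.

I read the drawing. C2 is bound to N3 by a triple bond. N3 carries the formal positive charge. N1 carries the formal negative charge and one hydrogen. In partner B, C4 bears two methyl groups, and C9 bears one hydrogen and an isobutyl group. I mark the new bonds: C2-C4 forms and N1-C9 forms. C4-C9 drops to a single bond, and C2-N3 drops to a double bond. The product has a ring of five atoms: N1, N3, C2, C4 and C9.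

Now the reasoning made from those structures alone. The forecaster thought the two methyl groups on C4 would make the C2-C4 contact the reluctant one. It reasoned that the N1-C9 contact should sit nearer its usual length at the less substituted carbon. It argued that a natural preference of the dipole carbon to lead would partly offset that reluctance. The forecaster concluded that the two lengths should end up close to one another, and it guessed a value for each. The forecaster judged the dipole very reactive. It expected the alkyl groups to add somewhat to the barrier and the electron-rich double bond to keep the electronic match good. It guessed a barrier above the complex of the two partners from that balance. The forecaster concluded that the strong exothermicity and the long forming bonds should put the transition state early.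

Now I open the calculation. The path has a single stage. The saddle point carries a single imaginary frequency of 394i cm-1. Which atoms move in that mode? C2-C4 makes up 72% of the stretching of the two forming bonds in the imaginary mode, and N1-C9 makes up 28% of the stretching of the two forming bonds in the imaginary mode.

I commit to the distances now, one at a time. I take C2-C4. The optimised structure has a C2-C4 distance of 2.23 Å at the transition state. The forecast of 2.25 Å for C2-C4 was 0.02 Å too long, which counts as a hit. I turn to the other contact. Here the calculation has an N1-C9 distance of 2.51 Å. The forecast of 2.35 Å for N1-C9 was 0.16 Å too short. For scale, the path ends with a C2-C4 distance of 1.52 Å at the product end of the path and an N1-C9 distance of 1.48 Å.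

Then the frontier orbitals of the separate partners. Two pairings of orbitals are open to them. The gap from the HOMO of partner A to the LUMO of partner B at B3LYP-D3(BJ)/def2-SVP, 7.1 eV, is larger than the gap from the HOMO of partner B to the LUMO of partner A at B3LYP-D3(BJ)/def2-SVP, 5.7 eV.

Energy comes next, and I fix the convention before any value. Unless something else is named, an energy here is an enthalpy at ωB97M-V/def2-TZVP on geometries from B3LYP-D3(BJ)/def2-SVP in the gas phase and a barrier is counted from the complex of the two partners. The cost of reaching the saddle point has parts that I can name. The electronic distortion energy of partner B at B3LYP-D3(BJ)/def2-SVP in the gas phase, 7.9 kcal/mol, is smaller than that of partner A, 12.9 kcal/mol. Beside that comes an electronic interaction energy of -12.5 kcal/mol between the two distorted partners at the transition state at B3LYP-D3(BJ)/def2-SVP in the gas phase.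

I want the enthalpy barrier itself. One set of structures, the saddle point and the minima on both sides as optimised at B3LYP-D3(BJ)/def2-SVP, gives a barrier in enthalpy above the complex of the two partners in the gas phase of 12.2 kcal/mol at B3LYP-D3(BJ)/def2-SVP, 13.1 kcal/mol at B3LYP-D3(BJ)/def2-TZVP, 15.4 kcal/mol at M06-2X/def2-TZVP, 11.7 kcal/mol at PBE0-D3(BJ)/def2-SVP and 14.1 kcal/mol at ωB97M-V/def2-TZVP. The blind forecast of 12.0 kcal/mol for the barrier in enthalpy above the complex of the two partners at ωB97M-V/def2-TZVP//B3LYP-D3(BJ)/def2-SVP in the gas phase was 2.1 kcal/mol too low. For the step from end to end I write down a -59.7 kcal/mol reaction energy between the minima at the two ends of the path, in enthalpy at ωB97M-V/def2-TZVP//B3LYP-D3(BJ)/def2-SVP in the gas phase.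

One question remains: what does the transition state look like? Bond orders are Wiberg bond orders in the IAO basis and charges are IAO charges, at B3LYP-D3(BJ)/def2-SVP. The saddle point has C2-C4 with a bond order of 0.28 at the transition state and N1-C9 with a bond order of 0.21. Beside them I set C2-N3 with a bond order of 2.09, C4-C9 with a bond order of 1.59 and N3-N1 with a bond order of 1.47. I put the forming bonds on a scale from start to finish. C2-C4 stands at 28% of its change in bond order, and N1-C9 stands at 21% of its change in bond order. The two forming bonds have made 25% of their change in bond order on average. The blind forecast that the transition state would be early holds: this is an early transition state.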